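`C[n:5]1[c:7](O)[c:4](O)[nH][c:9]1=O`

Let us start with the ring of four atoms in which the bonds change at the saddle point: N5, C7, C4 and C9. We draw the reactant, `C[n:5]1[c:7](O)[c:4](O)[nH][c:9]1=O`, and mark these four. N5 carries the methyl group and is bonded to both C7 and C9. C7 and C4 are neighbours, each with a hydroxyl group. C9 is the carbonyl carbon, and it is held on its other side by the ring nitrogen that bears a hydrogen, which in turn is bonded to C4.

Now the product, `C/[N:5]=[C:7](\O)[C:4]1(O)N[C:9]1=O`. The N5-C9 bond breaks, and that opens the five-membered ring of the starting molecule. The C9-C4 bond forms, so C4, the nitrogen with its hydrogen and C9 make up a three-membered ring that keeps the carbonyl group. N5-C7 rises to a double bond, and C7-C4 drops to a single bond. C7, with its hydroxyl group and the methylated N5, now hangs on C4 as a side chain. In effect C9 moves from N5 to C4 across the C7 bridge.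

We have the saddle point and the minima on both sides of it optimised at B3LYP-D3(BJ)/def2-SVP in the gas phase, and the other levels are single points on those geometries. What do we want to know? How high is the barrier of this step, and how much does its value depend on the level we quote? One convention before any energy goes on the board: energies are given in electronic energy at B3LYP-D3(BJ)/def2-SVP in the gas phase, unless something else is named, and a barrier is counted from the minimum at the reactant end of the path.

We take the shifts before the barriers, beginning with the level nearest in name to the geometry's own. For that one, set against B3LYP-D3(BJ)/def2-SVP, B3LYP/def2-SVP//B3LYP-D3(BJ)/def2-SVP moves the barrier, counted from the minimum at the reactant end of the path, by 0.9 kcal/mol, which counts as about the same, both in electronic energy in the gas phase. Next on the board, set against B3LYP-D3(BJ)/def2-SVP, M06-2X/def2-TZVP//B3LYP-D3(BJ)/def2-SVP lowers the barrier, counted from the minimum at the reactant end of the path, by 1.4 kcal/mol, both in electronic energy in the gas phase. For the third of them, set against B3LYP-D3(BJ)/def2-SVP, ωB97M-V/def2-TZVP//B3LYP-D3(BJ)/def2-SVP lowers the barrier, counted from the minimum at the reactant end of the path, by 3.5 kcal/mol, both in electronic energy in the gas phase.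

Now we write the barriers themselves in one line, in the same order of levels. For this migration of C9, on the geometries optimised at B3LYP-D3(BJ)/def2-SVP, the saddle point's and those of the minima on both sides, the barrier in electronic energy above the minimum at the reactant end of the path in the gas phase comes to 84.3 kcal/mol at B3LYP-D3(BJ)/def2-SVP, 83.4 kcal/mol at B3LYP/def2-SVP, 82.9 kcal/mol at M06-2X/def2-TZVP and 80.8 kcal/mol at ωB97M-V/def2-TZVP.

How does the product end of the path stand against the reactant end? At the geometry's own level the calculation finds a reaction energy in electronic energy between the minima at the two ends of the path at B3LYP-D3(BJ)/def2-SVP in the gas phase that comes to 38.7 kcal/mol. The single point beside it has a reaction energy in electronic energy between the minima at the two ends of the path at B3LYP/def2-SVP//B3LYP-D3(BJ)/def2-SVP in the gas phase that comes to 38.0 kcal/mol. Then we note a reaction energy in electronic energy between the minima at the two ends of the path at M06-2X/def2-TZVP//B3LYP-D3(BJ)/def2-SVP in the gas phase that comes to 36.6 kcal/mol. The remaining entry on our board is a reaction energy in electronic energy between the minima at the two ends of the path at ωB97M-V/def2-TZVP//B3LYP-D3(BJ)/def2-SVP in the gas phase that comes to 36.1 kcal/mol.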